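The step as drawn for the dimethoxymethyl member is `Br[C:4]([CH:9]=[CH2:2])=[CH2:8].COC(C[CH:5]=[O:6])OC>>COC(C[C@H:5]1[CH2:8][C:4](Br)=[CH:9][CH2:2][O:6]1)OC`. The diene `[CH2:2]=[CH:9][C:4](=[CH2:8])Br` carries bromine on C4, the atom bonded to both C8 and C9. In the aldehyde `COC(C[CH:5]=[O:6])OC`, the carbonyl carbon C5 carries a hydrogen and a methylene, and that methylene carries the dimethoxymethyl group: one carbon with two methoxy groups. In the benzyl member the aldehyde is `[O:6]=[CH:5]CCc1ccccc1`, and the methylene on C5 carries a benzyl group. The changed group is attached to that methylene, one atom removed from C5, and the reacting atoms are identical in the two members.

Which bonds must change? C8-C5 forms, and C2-O6 closes the ring. C5-O6 drops to a single bond, C4-C9 rises to a double bond, and C8-C4 and C9-C2 drop to single bonds. A ring of six atoms results, with bromine still on C4.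

What should so remote a group do to the barrier? The forecaster pictured the diene feeding electrons into the empty orbital of the carbonyl. It reasoned that a more electron-poor C5 would bring the barrier down. It expected the two acetal oxygens to pull on C5 through the one methylene. The forecaster judged the phenyl ring too remote and too weak a pull to do the same. It thought that any contact of either chain with the diene would roughly cancel. The forecaster concluded that the dimethoxymethyl member would have the lower barrier and gave a figure for the gap.

The setting, unless another is named: electronic energy, ωB97M-V/def2-TZVP//B3LYP-D3(BJ)/def2-SVP, the gas phase, with a barrier measured from the separated molecules. The blind forecast that the dimethoxymethyl member would have the lower barrier holds: the barrier in electronic energy above the separated molecules at ωB97M-V/def2-TZVP//B3LYP-D3(BJ)/def2-SVP in the gas phase for the dimethoxymethyl member, 23.5 kcal/mol, is lower than that for the benzyl member, 25.2 kcal/mol. The blind forecast of 1.5 kcal/mol for the gap by which the dimethoxymethyl member would lie below the other, both barriers taken in electronic energy above the separated molecules at ωB97M-V/def2-TZVP//B3LYP-D3(BJ)/def2-SVP in the gas phase, came out 0.2 kcal/mol too small, which counts as a hit.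

Read from one member to the other, the barrier in electronic energy above the separated molecules at ωB97M-V/def2-TZVP//B3LYP-D3(BJ)/def2-SVP in the gas phase of the dimethoxymethyl member lies 1.7 kcal/mol below that of the benzyl member.

Now the transition state of each member. There the reacting atoms form a ring of six atoms, on the endo path in both. The chain stands on C5. The bonds to ask about are C8-C5, then C2-O6. By bond order is meant the Wiberg bond order in the IAO basis, at B3LYP-D3(BJ)/def2-SVP.

How far has each bond come? The two members are about the same in the mean share of their change in bond order that the two forming bonds have made, the share of its change in bond order that C8-C5 has made and the share of its change in bond order that C2-O6 has made, all at the transition state.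

Where along the path does this point lie? The transition state is central in both members.

How evenly do the two bonds change? The synchronicity at the transition state of the benzyl member, 0.91, is larger than that at the transition state of the dimethoxymethyl member, 0.85.

Where does the step end? The reaction energy in electronic energy between the separate, relaxed molecules of the two sides at ωB97M-V/def2-TZVP//B3LYP-D3(BJ)/def2-SVP in the gas phase for the benzyl member, -30.0 kcal/mol, and that for the dimethoxymethyl member, -29.5 kcal/mol, are about the same.

One question remains: what the barriers look like at the level used for the geometries. The barrier in electronic energy above the separated molecules at B3LYP-D3(BJ)/def2-SVP in the gas phase for the benzyl member, 19.3 kcal/mol, and that for the dimethoxymethyl member, 18.3 kcal/mol, are about the same.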